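Note to self, start at the reacting atoms. In `[CH2:2]=[O+:8][O-:7]`, C2 is a bare methylene end double-bonded to O8, O8 carries the formal plus charge and the terminal O7 carries the formal minus charge. In `CC(=O)N(C)[CH:5]=[CH2:1]`, C1 is also a bare methylene end, double-bonded to C5, and the amide nitrogen sits on C5, bearing a methyl group and an acetyl group. On the product side stands `CC(=O)N(C)[C@@H:5]1[CH2:2][O:8][O:7][CH2:1]1`. The step drawn here, read from left to right, is a 1,3-dipolar cycloaddition of a carbonyl oxide to an alkene. Two bonds form: C2-C5 joins the carbon of the carbonyl oxide to the alkene carbon bearing the amide nitrogen, and O7-C1 joins the terminal oxygen to the methylene end of the alkene. C2-O8 drops to a single bond. C5-C1 drops to a single bond as well. No drawn bond is lost entirely. The formal charges on O7 and O8 are gone, and the product is drawn with no formal charge on any atom. The ring that closes has five atoms, three from the carbonyl oxide, C2, O8 and O7, and two from the alkene, C5 and C1. In the product, C5 is drawn with a stereo mark, but it is not a stereocentre: its ring branches differ only in their atom labels. Everything here is at B3LYP-D3(BJ)/def2-SVP in the gas phase, the geometries and harmonic frequencies too; in this class two molecules become one; a reaction energy here is the product side's energy less the reactant side's, taken between the separate, relaxed molecules of the two sides; each species counts as an ideal gas at 1 atm, 298.15 K. In electronic energy the reaction energy is -61.6 kcal/mol, in free energy -44.3 kcal/mol: this step's correction comes to +17.3 kcal/mol. By itself the entropy term is +13.4 kcal/mol: of two molecules' translation and rotation only one molecule's is left in the product; zero-point energy and thermal enthalpy make up the other +3.9 kcal/mol of the correction. Across all classes, over 22,021 computed steps in which two molecules become one (none larger than 28 non-hydrogen atoms), +18.1 kcal/mol is the median correction, and from +16.1 kcal/mol to +19.7 kcal/mol lie four in five; where no class is known, add 18.1 kcal/mol to the electronic reaction energy and keep a margin of 2.0 kcal/mol. That margin comes from the classes counted, most of them cycloadditions, and does not hold for every class: many steps that join two molecules add only about 15 kcal/mol. Narrowed to this class (241 counted steps) the median correction is +17.9 kcal/mol and four in five fall between +17.2 kcal/mol and +18.6 kcal/mol; this step lies inside that range. With the class known, add 17.9 kcal/mol to a further step's electronic reaction energy to get the one in free energy, with a margin of 0.7 kcal/mol (how far that range reaches from its median); the two margins come from how far the corrections scatter; the error of the level itself is in neither. On this step the coarser rule gives -43.5 kcal/mol against -44.3 kcal/mol computed: 0.8 kcal/mol apart, inside the coarser rule's margin of 2.0 kcal/mol. By the class's rule the estimate is -61.6 kcal/mol plus 17.9 kcal/mol, or -43.7 kcal/mol: a gap of 0.6 kcal/mol to the computed -44.3 kcal/mol, inside that rule's margin of 0.7 kcal/mol; on this step the class's rule is the closer of the two.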